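`c1cc([C:8]2=[CH:4][CH:1]=[CH:2][C@@H:7]2[SiH3:3])co1>>c1cc([C:8]2([SiH3:3])[CH:7]=[CH:2][CH:1]=[CH:4]2)co1`

`CO[C:8]1=[CH:4][CH:1]=[CH:2][C@@H:7]1[SiH3:3]>>CO[C:8]1([SiH3:3])[CH:4]=[CH:1][CH:2]=[CH:7]1`

Each of the two reactions drawn here, read from left to right, is a [1,5]-sigmatropic shift of a silyl group around a cyclopentadiene ring.

The single change between the two structures is the group on C8: in the 3-furyl member a furan ring is attached there through a ring carbon that has no bond to the furan oxygen, and in the methoxy member an oxygen atom carrying a methyl group is attached there. Every other atom of the two reactants is alike. Each reactant is a cyclopentadiene, a five-membered carbon ring with two carbon-carbon double bonds and one saturated ring carbon. That saturated carbon is C7, which carries one hydrogen and the silyl group, whose silicon is Si3; the double bonds are C8-C4 and C1-C2, and C7 is the ring neighbour of C8. In both members Si3-C7 breaks and Si3-C8 forms. C8-C4 and C1-C2 each drop to a single bond, while C7-C2 and C4-C1 each rise to a double bond. The changed group sits on an atom that gains a bond, directly next to C7, the atom that loses one. Each product is again a cyclopentadiene, now with C8 as the saturated ring carbon, holding the silyl group and the changed group.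

Gaps of 1.0 kcal/mol or less are left uncalled; for either member a barrier is the height above the reactant at its lowest located minimum; the numbers compared are barriers at B3LYP-D3(BJ)/def2-SVP in the gas phase; the geometries come from B3LYP-D3(BJ)/def2-SVP for both kinds of energy, the harmonic frequencies from the same level; the free energies are for 298.15 K, each molecule taken as an ideal gas at 1 atm.

The 3-furyl member comes to a barrier of 18.1 kcal/mol in electronic energy, the methoxy member to one of 20.9 kcal/mol: the 3-furyl member has the lower barrier, by 2.8 kcal/mol.

The barriers in free energy are 17.9 kcal/mol for the 3-furyl member and 21.2 kcal/mol for the methoxy member, a gap of 3.3 kcal/mol with the 3-furyl member as the lower.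

Going from electronic energy to free energy, the barrier of the 3-furyl member moves by -0.2 kcal/mol, that of the methoxy member by +0.3 kcal/mol; the gap, the methoxy member's barrier less the 3-furyl member's, goes from +2.8 kcal/mol to +3.3 kcal/mol: a move of 0.5 kcal/mol.

With 132 pairs of 107 reactions of this class counted, a single barrier moves by a median of 0.5 kcal/mol, the gap of a pair by a median of 0.3 kcal/mol, signs left aside; eight of ten gaps stay within 0.6 kcal/mol; among the 98 pairs with a called gap in electronic energy the order is the same in free energy for 93, the other way round for none and too close to call for 5; this pair is among those counted.

For a further pair of this class, the estimate of the gap in free energy is the gap in electronic energy, to within 0.6 kcal/mol in eight cases of ten; a barrier by itself moves by 0.5 kcal/mol in the median, more than a gap (0.3 kcal/mol) but less than twice as far; what is counted is what the change of the kind of energy does to a pair's gap, not the error of the harmonic treatment.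

This pair's gap moves by 0.5 kcal/mol, within the allowance of 0.6 kcal/mol; the order of the two holds, with the 3-furyl member the lower in electronic energy as in free energy.

How often such an estimate holds was counted on some computed cases of the class; for further cases it may hold less often.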